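`N#C[S@:1]([S:3][CH3:2])=[O:4]>>[CH2:2]=[S:3].N#C[S:1][OH:4]`

`CC(C)(C)[S@:1]([S:3][CH3:2])=[O:4]>>[CH2:2]=[S:3].CC(C)(C)[S:1][OH:4]`

The pair shown is made of two reactions of a single class: each time, from left to right as drawn, a syn elimination of a thiosulfinate over five centres, giving a thiocarbonyl compound and a sulfenic acid.

One group separates the two: the cyano member has a cyano group on S1 where the tert-butyl member has a tert-butyl group. On the left-hand side of each reaction stands one molecule, in which S1 carries that group, O4 and S3, and S3 carries the methyl carbon C2, with H2 among its hydrogens. On the right-hand side stand two molecules: the thiocarbonyl compound, built on C2 and S3, and the sulfenic acid, built on S1, O4 and H2. In both reactions, H2-O4 is a new bond, while H2-C2 and S3-S1 break. C2-S3 rises to a double bond, and S1-O4 drops to a single bond. The changed group is bonded directly to S1 on both sides, an atom whose bonds change, and on the right-hand side it stands in the sulfenic acid.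

The reaction energies compared come from the single level B3LYP-D3(BJ)/def2-SVP, for the gas phase; lower means further towards the negative; at 1.0 kcal/mol or less apart, two reaction energies are too close to call; one definition serves both members: right-hand side less left-hand side, taken between the separate, relaxed molecules of the two sides; reactants and products keep the structures optimised at B3LYP-D3(BJ)/def2-SVP, where their harmonic frequencies are computed as well; the conditions behind a free energy are an ideal gas at 1 atm for each molecule, and 298.15 K; two product molecules have more free motion than the one reactant had, and only the free energy counts that gain of entropy.

In electronic energy the cyano member shows a reaction energy of 10.8 kcal/mol, the tert-butyl member one of 23.8 kcal/mol: a difference of 13.0 kcal/mol, and the cyano member lies lower.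

The cyano member has a reaction energy of -2.2 kcal/mol in free energy, the tert-butyl member one of 9.8 kcal/mol, so that the cyano member lies 12.0 kcal/mol lower.

The difference, the tert-butyl member's reaction energy less the cyano member's, is what a formal exchange would cost or give: the tert-butyl member's reaction forwards together with the cyano member's backwards.

As the kind of energy changes, the cyano member's reaction energy shifts by -13.0 kcal/mol, the tert-butyl member's by -14.0 kcal/mol; that takes the difference from +13.0 kcal/mol to +12.0 kcal/mol: a change of 1.0 kcal/mol.

For 82 counted pairs from 64 reactions of the class, a pair's difference changes by a median of 0.3 kcal/mol, against 13.8 kcal/mol for a reaction energy alone, both as sizes; in eight pairs out of ten the change is 0.7 kcal/mol or less; 65 pairs can be ranked in electronic energy, and in free energy the ranking is unchanged in 63, reversed in none and lost, as too close, in 2; the pairs counted for the class include this pair.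

On a further pair from this class, the difference in free energy can be put equal to the one in electronic energy, a rule that is off by 0.7 kcal/mol or less eight times out of ten; the ranking is kept in 63 of 65 ranked pairs; one reaction energy alone shifts by 13.8 kcal/mol in the median, at least double the 0.3 kcal/mol of a difference; what is measured is the change of the kind of energy, not the error of the harmonic treatment.

For this pair the rule is off by 1.0 kcal/mol, a miss outside the 0.7 kcal/mol that covers eight pairs in ten; in electronic energy as in free energy, the lower reaction energy belongs to the cyano member.

How often such an estimate holds was counted on some computed cases of the class; for further cases it may hold less often.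

The def2-SVP basis is too small for the bonds of oxidised sulfur. On the same geometries the more reliable ωB97M-V/def2-TZVP gives electronic reaction energies of +17.5 kcal/mol for the cyano member and +26.6 kcal/mol for the tert-butyl member. In free energy that makes +4.5 kcal/mol for the cyano member, which is uphill, not downhill.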